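`O=C[C@]1(Br)C[C@H:6]2[CH:5]=[CH:9][C@@H:8]1[C:2](=O)[O:7]2>>O=[C:2]=[O:7].O=C[C@]1(Br)C[CH:6]=[CH:5][CH:9]=[CH:8]1`

`O=C[C@]1(c2ccccc2)C[C@H:6]2[CH:5]=[CH:9][C@@H:8]1[C:2](=O)[O:7]2>>O=[C:2]=[O:7].O=C[C@]1(c2ccccc2)C[CH:6]=[CH:5][CH:9]=[CH:8]1`

Each of the two reactions drawn here, read from left to right, is a retro-Diels-Alder loss of carbon dioxide from the bicyclic adduct of a 2-pyrone and an alkene.

Both the bromo member and the phenyl member start from the same bicyclic skeleton and come apart at the same atoms. Two bridgehead carbons, C6 and C8, are joined by three bridges. One bridge is the alkene, with C5 on C6 and C9 on C8. The second is the ester link: C2 carries a carbonyl oxygen, is bonded to C8, and is tied through O7 to C6. The third runs from a methylene carbon on C6 to a quaternary ring carbon on C8. Every ring of this skeleton has six members.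

Two bonds break in each reaction, C8-C2 and C6-O7, and no bond forms between atoms that were apart. O7-C2 rises to a double bond, and C2 leaves with its two oxygens as carbon dioxide. C5-C6 and C8-C9 each rise to a double bond, while C9-C5 drops to a single bond. The second product is a cyclohexadiene that keeps the methylene carbon and the quaternary carbon.

One group differs: the bromo member has a bromine atom on the quaternary carbon, and the phenyl member has a phenyl ring there. In both, that carbon also bears a formyl group. It gains and loses no bond itself, and it is bonded directly to C8, which places the changed group next to a reacting atom.

The level B3LYP-D3(BJ)/def2-SVP and the gas phase apply to every barrier here; one set of geometries, from B3LYP-D3(BJ)/def2-SVP, serves both kinds of energy, and the harmonic frequencies come from there too; a gap is called only where it is larger than 1.0 kcal/mol; the zero of both barriers is the reactant at its lowest located minimum; 298.15 K and 1 atm, ideal gas, are the conditions of the free energies.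

The bromo member's barrier stands at 30.0 kcal/mol and the phenyl member's at 31.4 kcal/mol in electronic energy; the bromo member's is the lower by 1.4 kcal/mol.

The bromo member comes to a barrier of 26.9 kcal/mol in free energy, the phenyl member to one of 28.2 kcal/mol, a gap of 1.3 kcal/mol with the bromo member as the lower.

The change from electronic energy to free energy moves the bromo member's barrier by -3.1 kcal/mol and the phenyl member's by -3.2 kcal/mol; the gap, the phenyl member's barrier less the bromo member's, goes from +1.4 kcal/mol to +1.3 kcal/mol: a move of 0.1 kcal/mol.

Over 115 counted pairs, made of 117 reactions of this class, a barrier's move has a median size of 3.1 kcal/mol, a gap's move one of 0.2 kcal/mol, and eight of ten gaps move by no more than 0.3 kcal/mol; 26 of the pairs have a gap that is called in electronic energy: in free energy the order is kept in 21 of these, turned round in none and too close to call in 5; this pair is one of those counted.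

Turning to a further pair of the class, the gap in free energy is usually found within 0.3 kcal/mol of the gap in electronic energy; the barriers themselves move at least twice as far: 3.1 kcal/mol in the median against 0.2 kcal/mol; what is counted is what the change of the kind of energy does to a pair's gap, not the error of the harmonic treatment.

With 0.1 kcal/mol, the move of this pair's gap lies within the allowance of 0.3 kcal/mol; and the order stands: the lower barrier is the bromo member's in electronic energy and in free energy.

How often such an estimate holds was counted on some computed cases of the class; for further cases it may hold less often.

B3LYP-D3(BJ)/def2-SVP puts the electronic barriers too low: on the same geometries ωB97M-V/def2-TZVP gives 37.1 kcal/mol for the bromo member and 38.1 kcal/mol for the phenyl member.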